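Question: which bonds change in the step `C[C:1](C)([O:8]O)[CH2:4][OH:2]>>C[C:1](C)([OH:2])[CH2:4][O:8]O`, and between which atoms? As drawn, C1 carries two methyl groups, the hydroperoxy group through O8, and C4; its neighbour C4 is a methylene carbon that carries the hydroxyl group through O2. C1 bears no hydrogen, while C4 bears two. Sorted by what happens to the bonds, this step stands with steps that start from one molecule, from two public data sets, recomputed at one level, in which likewise two carbon-oxygen bonds form and two carbon-oxygen bonds break. In the steps of one class the same bonds change and the same ones share an atom; the members have at most 9 non-hydrogen atoms. The reactant `C[C:1](C)([CH2:4][OH:2])[O:8]O` is an open chain of four carbons with two oxygen groups on adjacent carbons: O2 bears a hydrogen, and O8 bears the second oxygen of the peroxide unit, which ends in a hydrogen. In the step C1-O8 breaks and C4-O2 breaks, and each carbon takes up the oxygen that its neighbour gives away: C1-O2 forms and C4-O8 forms. At the saddle point C1, O2, C4 and O8 form a ring of four atoms. Neither structure carries a formal charge. The product `C[C:1](C)([OH:2])[CH2:4][O:8]O` has a tertiary hydroxyl group on C1 through O2 and a hydroperoxy group on the methylene carbon C4 through O8. B3LYP-D3(BJ)/def2-SVP for energies, geometries and harmonic frequencies alike, an ideal gas at 298.15 K and 1 atm; in this class one molecule passes through the saddle point, and barriers count from the minimum at the reactant end of the path. From electronic to Gibbs free energy a barrier adds three changes: zero-point energy, thermal enthalpy, and entropy times minus the temperature. The electronic barrier of this step, 78.6 kcal/mol, becomes 74.2 kcal/mol in free energy: the correction amounts to -4.4 kcal/mol. -1.5 kcal/mol is the entropy term by itself: translation and nearly all rotation of the single molecule carry through to the saddle point unchanged. Four in five of 127 counted steps of the class show a correction from -4.9 kcal/mol to -2.6 kcal/mol, median -3.5 kcal/mol; this step's correction lies inside that range. Taking 3.5 kcal/mol off the electronic barrier of each of these steps gave the one in free energy to within 1.4 kcal/mol in at least four cases in five: the margin to keep. Checked on this step itself: 75.1 kcal/mol from the rule, 74.2 kcal/mol from the calculation, a distance of 0.9 kcal/mol, inside the margin.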